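The acetoxymethyl member is drawn as `CS[C:1](=[S:3])[O:5][C:6](C)(CCOC(C)=O)[CH3:9]>>CS[C:1]([SH:3])=[O:5].CC(=O)OCC[C:6](C)=[CH2:9]`, and the 2-furyl member as `CS[C:1](=[S:3])[O:5][C:6](C)(Cc1ccco1)[CH3:9]>>CS[C:1]([SH:3])=[O:5].C[C:6](Cc1ccco1)=[CH2:9]`. Taken from left to right as drawn, each of the two reactions is a Chugaev elimination.

Both left-hand sides contain a single molecule with one reacting core: C1 carries a methylthio group, a double bond to S3 and a single bond to O5, and O5 is bonded to the tertiary carbon C6, which also bears a methyl group and the methyl carbon C9 with its hydrogen H9. Both right-hand sides contain two molecules. One is common to the two reactions: C1 bears the methylthio group, a double bond to O5 and a single bond to S3, which carries the former H9. The other is an alkene with C6 and C9 as its double-bonded carbons. The H9-S3 bond is new on the right-hand side; the H9-C9 and C6-O5 bonds are gone. C9-C6 and O5-C1 each rise to a double bond, and C1-S3 drops to a single bond. The one group that is changed stands on the methylene carbon bonded to C6: in the acetoxymethyl member it is the acetoxymethyl group, a methylene unit bearing an acetate ester oxygen; in the 2-furyl member it is the 2-furyl group, a five-membered ring with one oxygen atom, attached through the ring carbon next to that oxygen. On each side, in the reactant and in the alkene, that methylene carbon lies between the group and C6, which places the group further off from the atoms whose bonds change.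

Neither the kind of energy nor the medium changes: each number is an electronic reaction energy in the gas phase; either member's reaction energy is a difference between the separate, relaxed molecules of the two sides: right-hand side less left-hand side; lower means further towards the negative; at 1.0 kcal/mol or less apart, two reaction energies are too close to call; at neither level is a structure relaxed again: reactants and products stand as optimised at B3LYP-D3(BJ)/def2-SVP. At M06-2X/def2-TZVP the reaction energy of the acetoxymethyl member is 13.6 kcal/mol and that of the 2-furyl member 15.0 kcal/mol, so that the acetoxymethyl member lies 1.4 kcal/mol lower. The acetoxymethyl member has a reaction energy of 12.8 kcal/mol at ωB97M-V/def2-TZVP, the 2-furyl member one of 14.3 kcal/mol: a difference of 1.5 kcal/mol, and the acetoxymethyl member lies lower. The difference, the 2-furyl member's reaction energy less the acetoxymethyl member's, is what a formal exchange would cost or give: the 2-furyl member's reaction forwards together with the acetoxymethyl member's backwards. Between M06-2X/def2-TZVP and ωB97M-V/def2-TZVP the shifts in reaction energy are -0.8 kcal/mol for the acetoxymethyl member, -0.7 kcal/mol for the 2-furyl member; with its sign, the difference is +1.4 kcal/mol before and +1.5 kcal/mol after the change, 0.1 kcal/mol apart. For this class the count runs over 123 pairs, which draw on 139 reactions: by size, reaction energies shift by 0.8 kcal/mol in the median and differences change by 0.2 kcal/mol; eight in ten differences change by no more than 0.5 kcal/mol; 95 pairs can be ranked at M06-2X/def2-TZVP, and at ωB97M-V/def2-TZVP the ranking is unchanged in 88, reversed in none and lost, as too close, in 7; this pair is one of the pairs counted for the class. On a further pair from this class, estimate the difference at ωB97M-V/def2-TZVP by the one at M06-2X/def2-TZVP; eight times out of ten the two lie within 0.5 kcal/mol; the lower member stays the lower in 88 of 95 pairs that can be ranked; single reaction energies are shifted at least twice as much, 0.8 kcal/mol against 0.2 kcal/mol in the median; what is measured is the change of level, not the error of either level. Carried over unchanged, this pair's difference would be off by 0.1 kcal/mol, within the 0.5 kcal/mol allowed; at M06-2X/def2-TZVP as at ωB97M-V/def2-TZVP, the lower reaction energy belongs to the acetoxymethyl member.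

How often such an estimate holds was counted on some computed cases of the class; for further cases it may hold less often.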